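`CCC[NH2+:3][BH3-:7].C[C@H](F)[CH:2]=[O:5]>>CCC[NH:3][BH2:7].C[C@H](F)[CH2:2][OH:5]`

`C1CC1[NH2+:3][BH3-:7].C[C@@H](F)[CH:2]=[O:5]>>C1CC1[NH:3][BH2:7].C[C@@H](F)[CH2:2][OH:5]`

One class holds both reactions shown: taken from left to right as drawn, either one is a transfer of two hydrogens from an amine borane to a carbonyl group.

The change to look at is the group on N3: a propyl chain in the propyl member, a cyclopropyl ring in the cyclopropyl member. The chain is open, with three carbons; the ring is closed, with three carbons. On the left-hand side of each reaction stand two molecules: the amine borane, where N3 bears the group and two hydrogens and is bonded to B7, which bears three hydrogens; and an aldehyde with a fluorine on the carbon next to C2. On the right-hand side stand a neutral molecule with one hydrogen on N3 and two on B7, and an alcohol whose C2 bears two hydrogens and whose O5 bears one. In both reactions the right-hand side has two bonds that the left-hand side lacks, H3-O5 and H7-C2, and two bonds are gone, H3-N3 and B7-H7. C2-O5 drops to a single bond. The formal charges on N3 and B7 are absent on the right-hand side. On both sides the changed group sits directly on N3, an atom whose bonds change. The molecule holding C2 and O5 carries no part of it.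

Structures are not part of the comparison: reactants and products are the gas-phase ones in both media; either member's reaction energy is a difference between the separate, relaxed molecules of the two sides: right-hand side less left-hand side; a difference of 1.0 kcal/mol or less is too close to call; above that, the lower reaction energy is the more negative or less positive one; neither the kind of energy nor the level changes: each number is an electronic reaction energy at B3LYP-D3(BJ)/def2-SVP.

For the reaction energy in the gas phase the calculation returns -25.1 kcal/mol for the propyl member and -25.7 kcal/mol for the cyclopropyl member; neither is named as the lower, since 0.6 kcal/mol is too close to call.

Taken in a conductor-like polarizable continuum model of toluene, the reaction energy is -20.0 kcal/mol in the propyl member's case and -21.5 kcal/mol in the cyclopropyl member's; the difference comes to 1.5 kcal/mol, and the lower value belongs to the cyclopropyl member.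

The difference, the cyclopropyl member's reaction energy less the propyl member's, is itself a reaction energy: that of a formal exchange, the cyclopropyl member's reaction run forwards and the propyl member's run backwards.

The shifts from the gas phase to the conductor-like model of toluene are +5.1 kcal/mol (the propyl member) and +4.2 kcal/mol (the cyclopropyl member); the difference was -0.6 kcal/mol and becomes -1.5 kcal/mol: a change of 0.9 kcal/mol.

For this class the count runs over 271 pairs, which draw on 249 reactions: by size, reaction energies shift by 5.8 kcal/mol in the median and differences change by 0.4 kcal/mol; eight in ten differences change by no more than 0.7 kcal/mol; a lower member is named in the gas phase in 198 pairs; in the conductor-like model of toluene that member stays lower in 190, gives way in none, and the call is too close in 8; this pair is one of the pairs counted for the class.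

Given a further pair from this class, estimate the difference in the conductor-like model of toluene by the one in the gas phase; eight times out of ten the two lie within 0.7 kcal/mol; of the 198 ranked pairs the ranking survives in 190; single reaction energies are shifted at least twice as much, 5.8 kcal/mol against 0.4 kcal/mol in the median; agreement between the two settings is counted; the accuracy of the continuum model is a separate matter.

In this pair the difference changes by 0.9 kcal/mol, outside the rule's 0.7 kcal/mol; the call is too close in the gas phase; in the conductor-like model of toluene the lower reaction energy belongs to the cyclopropyl member.

How often such an estimate holds was counted on some computed cases of the class; for further cases it may hold less often.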